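The ring of atoms in which the bonds change has five members at the saddle point, and they come from this reaction: `CC(C)/[CH:9]=[S+:3]/[O-:5].C/[CH:7]=[CH:6]/c1ccco1>>CC(C)[C@@H:9]1[S:3][O:5][C@@H:6](c2ccco2)[C@@H:7]1C`. As drawn, from left to right, this step is a 1,3-dipolar cycloaddition of a sulfine (a thiocarbonyl oxide) to an alkene. This sulfine has two forms, and this step starts from the one with the larger group on carbon across from the oxygen; its barrier and reaction energy count from that form alone. The sulfine supplies three of the reacting atoms: C9, S3 and O5. C9 bears one hydrogen and an isopropyl group and is double-bonded to S3. S3 has a formal positive charge, and O5, singly bonded to S3, has a formal negative one. The alkene supplies C7 and C6. C7 bears a methyl group and a hydrogen; C6 bears a hydrogen and a furan ring, attached through the furan carbon next to the furan oxygen. The transition state here is the endo one, with methyl as the reference group on the alkene. Two bonds form: C9-C7 and O5-C6. C9-S3 drops to a single bond, and C7-C6 drops to a single bond. The product holds a new ring with both formal charges gone: S3 bears two single bonds, to C9 and O5, and O5 bridges S3 and C6. The two barriers told here count from the separated molecules; in this class two molecules meet at the saddle point; all at B3LYP-D3(BJ)/def2-SVP in the gas phase, the geometries and harmonic frequencies too. Vibrations keep half a quantum each even at absolute zero: the zero-point energy; its change on the way to the saddle point goes into the barrier. This step's barrier is 6.3 kcal/mol in electronic energy and 7.7 kcal/mol with zero-point energy: a correction of +1.4 kcal/mol. Counted over 491 of the class's steps, the correction has a median of +1.5 kcal/mol; the middle four fifths reach from +1.3 kcal/mol to +1.8 kcal/mol; the step told here lies inside that range. Adding 1.5 kcal/mol to the electronic barrier of each of these steps gave the one with zero-point energy to within 0.3 kcal/mol in at least four cases in five: the margin to keep. Here: 6.3 kcal/mol plus 1.5 kcal/mol makes 7.8 kcal/mol, against 7.7 kcal/mol computed: 0.1 kcal/mol apart, inside the margin. Oxidised sulfur needs a larger basis than def2-SVP. On the same geometries the more reliable ωB97M-V/def2-TZVP gives this step an electronic barrier of 18.4 kcal/mol.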